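`COC(=O)[C:2]1=[C:7](C2OCCO2)[N:8](C)[C:3](=[O:6])[C:4]1=O>>COC(=O)[C:2](/[C:7](C1OCCO1)=[N:8]/C)=[C:4]=O.[C-:3]#[O+:6]`

`COC(=O)[C:2]1=[C:7](c2ccccc2F)[N:8](C)[C:3](=[O:6])[C:4]1=[O:9]>>COC(=O)[C:2](/[C:7](c1ccccc1F)=[N:8]/C)=[C:4]=[O:9].[C-:3]#[O+:6]`

As drawn, from left to right, either reaction is a loss of carbon monoxide from a pyrrole-2,3-dione to an imidoylketene.

The two starting materials differ at one spot: C7 carries a 1,3-dioxolan-2-yl group in the 1,3-dioxolan-2-yl member and a 2-fluorophenyl group in the 2-fluorophenyl member. The rest of the drawing is shared. The 1,3-dioxolan-2-yl group is a saturated ring of three carbons and two oxygens, tied to C7 through the carbon that stands between the two oxygens. The 2-fluorophenyl group is a benzene ring tied directly to C7, with fluorine on the ring carbon next to the point of attachment.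

Each starting material is built on a five-membered ring of C2, C7, N8, C3 and C4. C2 and C7 share the ring double bond, and C2 carries a methyl ester. N8 carries a methyl group. C3 is a carbonyl carbon bearing O6, and C4 is a second carbonyl carbon, bonded to C3 and C2.

In both members, two bonds break: N8-C3 and C3-C4. C3 and O6 leave as carbon monoxide. N8-C7 rises to a double bond, C2-C7 drops to a single bond, C4-C2 rises to a double bond, and C3-O6 rises to a triple bond.

The changed group stands on neither broken bond. It sits on C7, an atom whose two ring bonds change order, and C7 is bonded to N8, which gives up its bond to C3.

The other product is an open-chain imidoylketene. C2 keeps the ester and is double-bonded to the ketene carbon C4, while C7 keeps the changed group and is double-bonded to N8, which keeps its methyl.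

Every barrier below is an electronic energy at B3LYP-D3(BJ)/def2-SVP; no lower barrier is named where the two lie within 1.0 kcal/mol; the energies in both media rest on the geometries optimised in the gas phase; a barrier means, for both members, the height above the reactant at its lowest located minimum.

In the gas phase, the 1,3-dioxolan-2-yl member has a barrier of 48.0 kcal/mol and the 2-fluorophenyl member one of 45.4 kcal/mol: the 2-fluorophenyl member has the lower barrier, by 2.6 kcal/mol.

In a conductor-like polarizable continuum model of toluene the barrier is 50.9 kcal/mol for the 1,3-dioxolan-2-yl member and 48.7 kcal/mol for the 2-fluorophenyl member, a gap of 2.2 kcal/mol with the 2-fluorophenyl member as the lower.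

From the gas phase to the conductor-like model of toluene the 1,3-dioxolan-2-yl member's barrier moves by +2.9 kcal/mol and the 2-fluorophenyl member's by +3.3 kcal/mol; the 2-fluorophenyl member's barrier less the 1,3-dioxolan-2-yl member's makes a gap of -2.6 kcal/mol before the change and of -2.2 kcal/mol after, a move of 0.4 kcal/mol.

Across 218 counted pairs of 155 reactions in this class, the median size of a barrier's move is 2.7 kcal/mol, that of a gap's move 0.3 kcal/mol; 0.8 kcal/mol or less is the move of eight gaps in ten; where the gap is called in the gas phase, in 152 pairs, the order holds in the conductor-like model of toluene in 147, turns in none and is too close to call in 5; the count takes in this pair too.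

Should a further pair of this class come up, carry the gap over from the gas phase to the conductor-like model of toluene unchanged and allow 0.8 kcal/mol, which covers eight cases of ten; a barrier by itself moves by 2.7 kcal/mol in the median, at least twice as far as a gap (0.3 kcal/mol); what is counted is what the change of medium does to a pair's gap, not the error of the continuum model.

For this pair the gap's move is 0.4 kcal/mol: within the 0.8 kcal/mol that covers eight cases of ten; the order of the two holds, with the 2-fluorophenyl member the lower in the gas phase as in the conductor-like model of toluene.

How often such an estimate holds was counted on some computed cases of the class; for further cases it may hold less often.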